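The bonds to be made and broken stand in the labelled reaction `O=c1c(/[CH:6]=[N:1]/c2ccc(F)cc2)coc2ccc(F)cc12.C/[CH:8]=[CH:10]/[N:9]1CCC[C@H]1[C:7](=O)[OH:11]>>C[C@@H:8]([C@@H:6](c1coc2ccc(F)cc2c1=O)[NH:1]c1ccc(F)cc1)/[CH:10]=[N+:9]1\CCC[C@H]1[C:7](=O)[O-:11]`. C6-C8 forms, joining the imine carbon C6 of the substrate to C8 of the propanal proline enamine, the carbon that bears the methyl group. N1-H11 forms and H11-O11 breaks: in the reactants H11 is the acid hydrogen of the carboxyl group on the proline ring, and in the product it is bonded to the nitrogen N1. As well, C6-N1 drops to a single bond, C10-C8 drops to a single bond, and N9-C10 rises to a double bond. The reactants are two neutral molecules; the product is one molecule in which N9 bears a formal positive charge and O11 a formal negative charge. The reaction is an addition of a proline enamine to an imine. How high is the saddle point of this step? How much of that height depends on the zero, and how much on the kind of energy? The numbers come from OrbMol v2, a neural network potential.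

In what is quoted below, numbers mean electronic energy, gas phase, with barriers from the separated molecules, where nothing else is named. The step shows a barrier of 1.0 kcal/mol, in electronic energy, above the separated molecules. Only one starting conformer was followed. What happens to this number with a different zero? Counted from the complex of the two partners the barrier in electronic energy is 14.8 kcal/mol higher than counted from the separated molecules. The same saddle point carries a barrier of 15.8 kcal/mol, in electronic energy, above the complex of the two partners. For this class the saddle point is lowered by three tenths of a kcal/mol to match DFT.

Next comes the kind of energy. The treatment of low modes after Grimme places the entropy of each vibration between that of a harmonic oscillator and that of a free rotor, nearer the rotor the softer the vibration, while zero-point energy and enthalpy stay harmonic. With free energy in view, the barrier, counted from the separated molecules, rises by 17.5 kcal/mol when free energy (Grimme, 1 atm) takes the place of electronic energy. The step then shows a barrier of 18.5 kcal/mol, in free energy (Grimme, 1 atm), above the separated molecules. The standard state is the remaining setting, and with it the step shows a barrier of 16.6 kcal/mol, in free energy (Grimme, 1 M), above the separated molecules. The barrier, counted from the separated molecules, rises by 15.6 kcal/mol when free energy (Grimme, 1 M) takes the place of electronic energy.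

The step has a reaction energy of -2.4 kcal/mol, in electronic energy, between the minima at the two ends of the path. The potential learned from ωB97M-V/def2-TZVPD.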